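The ring in which the bonds change at the saddle point of `c1csc([C:2]#[N+:9][O-:3])c1.C[C:8](C(F)F)=[CH2:7]>>C[C@:8]1(C(F)F)[C:2](c2cccs2)=[N:9][O:3][CH2:7]1` has five atoms: C2, N9, O3, C7 and C8. Two molecules stand on the left. One has a thiophene ring that carries C2; this carbon is triply bonded to N9, and N9 is bonded to O3, with a formal plus charge on N9 and a formal minus charge on O3. The other has C8 bearing a methyl group and a difluoromethyl group, doubly bonded to the methylene end C7. The step drawn here, read from left to right, is a 1,3-dipolar cycloaddition of a nitrile oxide to an alkene.

Reading across to the right, C2-C8 is a new bond and O3-C7 is a new bond. C8-C7 drops to a single bond. C2-N9, triple on the left, stands as a double bond on the right.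

How high does the saddle point lie above the two molecules? How much energy is set free on reaching the product? And how far apart do these numbers lie from one level of theory to another? The saddle point and the minima on both sides were optimised at B3LYP-D3(BJ)/def2-SVP. Every other level named below is a single point on those structures.

The setting, unless another is named: electronic energy, B3LYP-D3(BJ)/def2-SVP, the gas phase, with a barrier measured from the separated molecules. For the optimised structures themselves, the calculation gives a 10.8 kcal/mol barrier at B3LYP-D3(BJ)/def2-SVP in the gas phase, in electronic energy, above the separated molecules. The first single point yields a 17.4 kcal/mol barrier at B3LYP/6-31G(d)//B3LYP-D3(BJ)/def2-SVP in the gas phase, in electronic energy, above the separated molecules. The second comes to a 14.7 kcal/mol barrier at ωB97X-D/def2-SVP//B3LYP-D3(BJ)/def2-SVP in the gas phase, in electronic energy, above the separated molecules. The third, on the same structures again, yields an 18.4 kcal/mol barrier at ωB97X-D/def2-TZVP//B3LYP-D3(BJ)/def2-SVP in the gas phase, in electronic energy, above the separated molecules.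

Now the product side, with the levels in the same order. The optimised minima give a reaction energy of -41.6 kcal/mol at B3LYP-D3(BJ)/def2-SVP in the gas phase, in electronic energy, between the separate, relaxed molecules of the two sides. The first single point yields a reaction energy of -37.1 kcal/mol at B3LYP/6-31G(d)//B3LYP-D3(BJ)/def2-SVP in the gas phase, in electronic energy, between the separate, relaxed molecules of the two sides. The second comes to a reaction energy of -48.4 kcal/mol at ωB97X-D/def2-SVP//B3LYP-D3(BJ)/def2-SVP in the gas phase, in electronic energy, between the separate, relaxed molecules of the two sides. The third yields a reaction energy of -42.6 kcal/mol at ωB97X-D/def2-TZVP//B3LYP-D3(BJ)/def2-SVP in the gas phase, in electronic energy, between the separate, relaxed molecules of the two sides.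

What remains is the gap between each single-point barrier and the barrier at the level of the geometry, taken once more in the same order. For the first of them, going from B3LYP-D3(BJ)/def2-SVP to B3LYP/6-31G(d)//B3LYP-D3(BJ)/def2-SVP, in electronic energy in the gas phase, raises the barrier, counted from the separated molecules, by 6.6 kcal/mol. For the second, going from B3LYP-D3(BJ)/def2-SVP to ωB97X-D/def2-SVP//B3LYP-D3(BJ)/def2-SVP, in electronic energy in the gas phase, raises the barrier, counted from the separated molecules, by 3.9 kcal/mol. For the third, going from B3LYP-D3(BJ)/def2-SVP to ωB97X-D/def2-TZVP//B3LYP-D3(BJ)/def2-SVP, in electronic energy in the gas phase, raises the barrier, counted from the separated molecules, by 7.6 kcal/mol.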